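Look at the ring of atoms in which the bonds change. At the saddle point the reacting atoms form a ring of six, and its shape is a chair. Let us walk round it in the starting molecule, `CO/[CH:4]=[CH:1]/[CH2:2][O:6][C:3](C)=[CH2:8]`. C8 is a terminal methylene carbon, double-bonded to C3. C3 carries a methyl group and the oxygen O6. O6 is tied to the methylene carbon C2, C2 to C1, and C1 is double-bonded to C4, which bears the methoxy group.

What has to happen to reach `CO[C@H:4]([CH2:8][C:3](C)=[O:6])[CH:1]=[CH2:2]`? C8-C4 forms. O6-C2 breaks. C3-O6 rises to a double bond, and you get the ketone. C2-C1 rises to a double bond, and you get the vinyl group. C8-C3 drops to a single bond, and C1-C4 drops to a single bond. One bond forms, one breaks, four change their order, all in the same step.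

Where do the geometries come from? The saddle point and the minima on both sides were optimised at B3LYP-D3(BJ)/def2-SVP in the gas phase; every other level you will meet is a single point on those structures. Here is the convention you need: unless something else is named, an energy here is an electronic energy at B3LYP-D3(BJ)/def2-SVP in the gas phase, and a barrier is counted from the reactant at its lowest located minimum.

Now the open questions. How high is the barrier of this step? What number does each of the other levels attach to it? What does the reaction energy come to?

Start with the barriers: the barrier in electronic energy above the reactant at its lowest located minimum in the gas phase, always with the saddle point and the minima on both sides as optimised at B3LYP-D3(BJ)/def2-SVP, comes to 27.0 kcal/mol at B3LYP-D3(BJ)/def2-SVP, 31.3 kcal/mol at B3LYP/def2-SVP, 25.6 kcal/mol at B3LYP-D3(BJ)/6-31G(d), 34.0 kcal/mol at M06-2X/def2-TZVP, 31.8 kcal/mol at ωB97X-D/6-311+G(d,p) and 33.9 kcal/mol at ωB97X-D/def2-SVP.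

Next, the reaction energies. At the geometry's own level you have a reaction energy in electronic energy between the separate, relaxed molecules of the two sides at B3LYP-D3(BJ)/def2-SVP in the gas phase that comes to -15.1 kcal/mol. With the dispersion term left out there is a reaction energy in electronic energy between the separate, relaxed molecules of the two sides at B3LYP/def2-SVP//B3LYP-D3(BJ)/def2-SVP in the gas phase that comes to -13.1 kcal/mol. With the other basis set the result is a reaction energy in electronic energy between the separate, relaxed molecules of the two sides at B3LYP-D3(BJ)/6-31G(d)//B3LYP-D3(BJ)/def2-SVP in the gas phase that comes to -15.8 kcal/mol. Then comes a reaction energy in electronic energy between the separate, relaxed molecules of the two sides at M06-2X/def2-TZVP//B3LYP-D3(BJ)/def2-SVP in the gas phase that comes to -13.2 kcal/mol. The remaining two levels yield a reaction energy in electronic energy between the separate, relaxed molecules of the two sides at ωB97X-D/6-311+G(d,p)//B3LYP-D3(BJ)/def2-SVP in the gas phase that comes to -17.6 kcal/mol and a reaction energy in electronic energy between the separate, relaxed molecules of the two sides at ωB97X-D/def2-SVP//B3LYP-D3(BJ)/def2-SVP in the gas phase that comes to -16.6 kcal/mol.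

What does the dispersion term do to the barrier? In the calculation, at B3LYP-D3(BJ)/def2-SVP, in electronic energy, the D3(BJ) dispersion term lowers the barrier, counted from the reactant at its lowest located minimum, by 4.3 kcal/mol.

Finally the shifts against the geometry's own level, in the same order of levels. Going from B3LYP-D3(BJ)/def2-SVP to B3LYP-D3(BJ)/6-31G(d)//B3LYP-D3(BJ)/def2-SVP, in electronic energy in the gas phase, lowers the barrier, counted from the reactant at its lowest located minimum, by 1.4 kcal/mol. Going from B3LYP-D3(BJ)/def2-SVP to M06-2X/def2-TZVP//B3LYP-D3(BJ)/def2-SVP, in electronic energy in the gas phase, raises the barrier, counted from the reactant at its lowest located minimum, by 7.0 kcal/mol. Going from B3LYP-D3(BJ)/def2-SVP to ωB97X-D/6-311+G(d,p)//B3LYP-D3(BJ)/def2-SVP, in electronic energy in the gas phase, raises the barrier, counted from the reactant at its lowest located minimum, by 4.8 kcal/mol. Going from B3LYP-D3(BJ)/def2-SVP to ωB97X-D/def2-SVP//B3LYP-D3(BJ)/def2-SVP, in electronic energy in the gas phase, raises the barrier, counted from the reactant at its lowest located minimum, by 6.9 kcal/mol.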